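`c1cc(cc(C(=O)N(C[CH:8]=[CH2:5])c2c(N)cc(F)c(Sc3nccn3C)[c:2]2)c1)N`

What does it cost to bring C5 up to the open carbon C2? We write the step on the board: `c1cc(cc(C(=O)N(C[CH:8]=[CH2:5])c2c(N)cc(F)c(Sc3nccn3C)[c:2]2)c1)N>>C(N1c2[c:2]([CH2:5][CH:8]C1)c(c(cc2N)F)Sc1nccn1C)(c1cc(N)ccc1)=O`. The reaction is a six-membered ring closure by an aryl radical onto an allyl group.

Let us read the drawing slowly. C2 is the ring carbon with the open valence. One neighbour of C2 carries the sulfur, which links this ring to the methylated imidazole ring. The other neighbour carries the nitrogen, and that nitrogen bears both the allyl group and the aminobenzoyl group. The fluorine and the ring amino group sit on the far side of the same benzene ring. In the allyl group, C8 is the inner alkene carbon and C5 is the terminal methylene carbon.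

One new bond is drawn: C5-C2 forms. C5-C8 turns into a single bond. In the product, the open valence stands on C8.

Two questions go on the board. How far apart are C5 and C2 at the transition state? And what has happened to the alkene bond there? The saddle point has C5-C2 of length 2.41 Å at the saddle, alongside C5-C8 measuring 1.34 Å in the transition state. For comparison, we note C5-C8 of length 1.32 Å at the path's reactant end. On the other side of the board we write C5-C2 measuring 1.51 Å at the path's end, next to C5-C8 measuring 1.49 Å at the path's end.

Now we can turn to our opening question. For the energies, barriers count from the minimum at the start of the path, in gas-phase electronic energy. A neural network potential named OrbMol v2 produced both geometries and energies. This step carries a barrier of 1.4 kcal/mol. Where does the step finish on the energy scale? The balance comes to a -40.9 kcal/mol reaction energy, between the minima at either end. The path started from one initial conformer. The potential mimics ωB97M-V in def2-TZVPD.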